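In `COC/[CH:6]=[N+:3]1/CCC(=O)[N-:9]1.C[N:4]=[CH2:7]>>COC[C@H:6]1[N:3]2CCC(=O)[N:9]2[CH2:7][N:4]1C`, the bonds that have to be made are C6-N4 and N9-C7. Nothing in the drawing is severed outright. C6-N3 drops to a single bond, and N4-C7 drops to a single bond. As drawn, from left to right, this step is a 1,3-dipolar cycloaddition of an azomethine imine to an imine. Read off the structures, the dipole has a positive formal charge on N3 and a negative one on N9, and its carbon C6 carries the methoxymethyl group. The partner imine brings C7, a methylene end, and N4, which carries a methyl group. Neither formal charge remains in the product as drawn. That product is bicyclic: two five-membered rings share a nitrogen-nitrogen bond. The saddle point discussed here has the endo shape.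

One saddle point can carry several numbers under the name of barrier, each correct for its own setting. Three questions are open. How high does this saddle point stand above the two separated molecules? How much does that height move when the level of theory changes on unchanged geometries, and when a continuum medium replaces the gas phase? And how far down does the path end?

From here on, unless the sentence names something else, read every energy as electronic energy at ωB97M-V/def2-TZVP on geometries from B3LYP-D3(BJ)/def2-SVP in the gas phase and every barrier as measured from the separated molecules. For the endo saddle point, the calculation finds a barrier of 8.5 kcal/mol at ωB97M-V/def2-TZVP//B3LYP-D3(BJ)/def2-SVP in the gas phase, in electronic energy, above the separated molecules.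

The geometries now stay as they are while the level of theory changes: on the geometries optimised at B3LYP-D3(BJ)/def2-SVP, the saddle point's and those of the minima on both sides, the barrier in electronic energy above the separated molecules in the gas phase comes to 3.8 kcal/mol at B3LYP-D3(BJ)/def2-SVP, 5.4 kcal/mol at M06-2X/6-31G(d), 7.6 kcal/mol at ωB97X-D/6-311+G(d,p), 10.1 kcal/mol at ωB97X-D/def2-TZVP and 8.5 kcal/mol at ωB97M-V/def2-TZVP. Each of these figures can also be read as a shift against the level that supplied the geometries. With B3LYP-D3(BJ)/def2-SVP as the reference, M06-2X/6-31G(d)//B3LYP-D3(BJ)/def2-SVP gives a barrier, counted from the separated molecules, that is 1.6 kcal/mol higher, in electronic energy in the gas phase. Next in the same comparison, with B3LYP-D3(BJ)/def2-SVP as the reference, ωB97X-D/6-311+G(d,p)//B3LYP-D3(BJ)/def2-SVP gives a barrier, counted from the separated molecules, that is 3.8 kcal/mol higher, in electronic energy in the gas phase. In the last of these comparisons, with B3LYP-D3(BJ)/def2-SVP as the reference, ωB97X-D/def2-TZVP//B3LYP-D3(BJ)/def2-SVP gives a barrier, counted from the separated molecules, that is 6.3 kcal/mol higher, in electronic energy in the gas phase.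

The final variation concerns the medium, with the level held at the one that supplied the geometries. Two continuum descriptions of toluene come in here, and two of acetonitrile. For toluene, at B3LYP-D3(BJ)/def2-SVP, in electronic energy, a conductor-like polarizable continuum model of toluene in place of the gas phase raises the barrier, counted from the separated molecules, by 2.1 kcal/mol. With the second description of toluene, at B3LYP-D3(BJ)/def2-SVP, in electronic energy, the SMD (solvation model based on density) continuum model of toluene in place of the gas phase raises the barrier, counted from the separated molecules, by 1.4 kcal/mol. Turning to acetonitrile, at B3LYP-D3(BJ)/def2-SVP, in electronic energy, a conductor-like polarizable continuum model of acetonitrile in place of the gas phase raises the barrier, counted from the separated molecules, by 4.0 kcal/mol. With the second description of acetonitrile, at B3LYP-D3(BJ)/def2-SVP, in electronic energy, the SMD (solvation model based on density) continuum model of acetonitrile in place of the gas phase raises the barrier, counted from the separated molecules, by 3.4 kcal/mol.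

That leaves the place where the step leads. The step has a reaction energy of -24.8 kcal/mol at B3LYP-D3(BJ)/def2-SVP in the gas phase, in electronic energy, between the minima at the two ends of the path. The path closes with a reaction energy of -28.5 kcal/mol at ωB97M-V/def2-TZVP//B3LYP-D3(BJ)/def2-SVP in the gas phase, in electronic energy, between the minima at the two ends of the path.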